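Which of all these numbers is the barrier of this step?

Take the structures as drawn: `CC(=O)[C:7]1=[CH:4][C@@H:5]2CC[C@H:6]1[C:9]2=[O:1]>>CC(=O)[C:7]1=[CH:6]CC[CH:5]=[CH:4]1.[C-:9]#[O+:1]`. The carbonyl carbon C9 carries O1 and bridges C5 and C6. C6 is bonded to C7, and C7 bears the acetyl group and a double bond to C4. C4 carries one hydrogen and is bonded to C5. Two methylene carbons link C5 and C6 on the other side, giving a six-membered ring of C4, C5, C6, C7 and those two methylene carbons, with C9 across it.

As drawn, from left to right, this step is a cheletropic loss of carbon monoxide from a cyclic ketone to a diene.

Now read the two sides against each other. C5-C9 and C6-C9 break, and C9 leaves with O1 as carbon monoxide. C5-C4 rises to a double bond, C7-C6 rises to a double bond, C9-O1 rises to a triple bond, and C4-C7 drops to a single bond. The acetyl group stays on C7.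

Three questions are open. How high is the saddle point? How far does that height move from one kind of energy to the next? And from which point is it counted? Each number that you meet belongs to one and the same saddle point.

For all that comes now, unless something else is named, an energy here is an electronic energy at ωB97M-V/def2-TZVP on geometries from B3LYP-D3(BJ)/def2-SVP in the gas phase, and a barrier is counted from the reactant at its lowest located minimum. The step has a 36.2 kcal/mol barrier in electronic energy above the reactant at its lowest located minimum at ωB97M-V/def2-TZVP//B3LYP-D3(BJ)/def2-SVP in the gas phase.

Zero-point motion is the next thing to include. The saddle point then stands at a 33.7 kcal/mol barrier in electronic energy with zero-point energy above the reactant at its lowest located minimum at ωB97M-V/def2-TZVP//B3LYP-D3(BJ)/def2-SVP in the gas phase. Next on the ladder come the thermal terms of the enthalpy. Here the step shows a 34.2 kcal/mol barrier in enthalpy above the reactant at its lowest located minimum at ωB97M-V/def2-TZVP//B3LYP-D3(BJ)/def2-SVP in the gas phase. The ladder continues with the harmonic free energy. That rung carries a 33.0 kcal/mol barrier in free energy (harmonic, 1 atm) above the reactant at its lowest located minimum at ωB97M-V/def2-TZVP//B3LYP-D3(BJ)/def2-SVP in the gas phase. The treatment of the low modes is the next choice. With that treatment changed, the step has a 33.2 kcal/mol barrier in free energy (low modes after Grimme, 1 atm) above the reactant at its lowest located minimum at ωB97M-V/def2-TZVP//B3LYP-D3(BJ)/def2-SVP in the gas phase.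

A standard state is the reference pressure or concentration at which each species of a free energy is taken to be present. Switched to a molar reference, the harmonic treatment shows a 33.0 kcal/mol barrier in free energy (harmonic, 1 M) above the reactant at its lowest located minimum at ωB97M-V/def2-TZVP//B3LYP-D3(BJ)/def2-SVP in the gas phase. The treatment with adjusted low modes shows a 33.2 kcal/mol barrier in free energy (low modes after Grimme, 1 M) above the reactant at its lowest located minimum at ωB97M-V/def2-TZVP//B3LYP-D3(BJ)/def2-SVP in the gas phase.

That leaves the starting point of the count. The step begins from a single molecule. The path has a starting point in its own right, and it gives a 36.2 kcal/mol barrier in electronic energy above the minimum at the reactant end of the path at ωB97M-V/def2-TZVP//B3LYP-D3(BJ)/def2-SVP in the gas phase.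

Where does the step lead? The path ends at the diene `CC(=O)C1=CCCC=C1` and carbon monoxide, `[C-]#[O+]`. The step has a 7.6 kcal/mol reaction energy in electronic energy between the minima at the two ends of the path at B3LYP-D3(BJ)/def2-SVP in the gas phase. Beside it stands a 6.1 kcal/mol reaction energy in electronic energy between the minima at the two ends of the path at ωB97M-V/def2-TZVP//B3LYP-D3(BJ)/def2-SVP in the gas phase.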